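Look first at what sits on the reacting atoms in `[CH:3]#[N+:1][NH-:5].C[C:4](C1OCCO1)=[CH2:6]>>C[C@@:4]1(C2OCCO2)[NH:5][N:1]=[CH:3][CH2:6]1`. On the alkene, C4 carries a methyl group and a dioxolane ring, while C6 is a bare methylene end. On the other partner, C3 and N5 each carry one hydrogen and nothing else. As drawn, from left to right, this step is a 1,3-dipolar cycloaddition of a nitrile imine to an alkene. Which bonds must change? C3-C6 and N5-C4 form, C6-C4 drops to a single bond, C3-N1 drops to a double bond, and a ring of five atoms closes.

What would you expect from these structures? The forecaster reasoned that this dipole is very reactive and poorly stabilized. It expected the new quaternary centre at C4 to put the barrier above that of the unsubstituted case. The forecaster argued that two pi bonds should be traded for two sigma bonds. It reasoned that the charge-separated dipole should release its intrinsic energy on closing to a neutral ring. Substitution at C4 should cost the product something.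

Now for the barrier itself. The setting, unless another is named: electronic energy, ωB97M-V/def2-TZVP//B3LYP-D3(BJ)/def2-SVP, the gas phase, with a barrier measured from the separated molecules. The calculation finds a barrier that comes to 7.2 kcal/mol above the separated molecules, in electronic energy at ωB97M-V/def2-TZVP//B3LYP-D3(BJ)/def2-SVP in the gas phase. The blind forecast of 13.0 kcal/mol for the barrier in electronic energy above the separated molecules at ωB97M-V/def2-TZVP//B3LYP-D3(BJ)/def2-SVP in the gas phase lies 5.8 kcal/mol over the calculated value.

Is that the only number you could quote? Put in the zero-point energy and you have a barrier that comes to 8.4 kcal/mol above the separated molecules, in electronic energy with zero-point energy at ωB97M-V/def2-TZVP//B3LYP-D3(BJ)/def2-SVP in the gas phase. The enthalpy of activation is the heat content of the saddle point minus that of the separated molecules, with vibrational and thermal energy included. Next comes a barrier that comes to 7.9 kcal/mol above the separated molecules, in enthalpy at ωB97M-V/def2-TZVP//B3LYP-D3(BJ)/def2-SVP in the gas phase. Turn to the free energy and you reach a barrier that comes to 20.1 kcal/mol above the separated molecules, in free energy (harmonic, 1 atm) at ωB97M-V/def2-TZVP//B3LYP-D3(BJ)/def2-SVP in the gas phase. Change the treatment of the low modes and you arrive at a barrier that comes to 20.3 kcal/mol above the separated molecules, in free energy (low modes after Grimme, 1 atm) at ωB97M-V/def2-TZVP//B3LYP-D3(BJ)/def2-SVP in the gas phase. Change the standard state, with harmonic modes again, and you have a barrier that comes to 18.2 kcal/mol above the separated molecules, in free energy (harmonic, 1 M) at ωB97M-V/def2-TZVP//B3LYP-D3(BJ)/def2-SVP in the gas phase. Keep that standard state and bring back the low-mode treatment, and the calculation has a barrier that comes to 18.4 kcal/mol above the separated molecules, in free energy (low modes after Grimme, 1 M) at ωB97M-V/def2-TZVP//B3LYP-D3(BJ)/def2-SVP in the gas phase.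

What happens if you keep the geometries and change the method? Level after level on the same structures (the saddle point and the minima on both sides, from B3LYP-D3(BJ)/def2-SVP), the barrier in electronic energy above the separated molecules in the gas phase reads 3.8 kcal/mol at B3LYP-D3(BJ)/def2-SVP, 9.0 kcal/mol at B3LYP/6-31G(d), 7.5 kcal/mol at ωB97X-D/6-311+G(d,p), 9.4 kcal/mol at ωB97X-D/def2-TZVP and 7.2 kcal/mol at ωB97M-V/def2-TZVP. Take the shifts one at a time. To begin with, in electronic energy in the gas phase, the change from B3LYP-D3(BJ)/def2-SVP to B3LYP/6-31G(d)//B3LYP-D3(BJ)/def2-SVP raises the barrier, counted from the separated molecules, by 5.2 kcal/mol. Next, in electronic energy in the gas phase, the change from B3LYP-D3(BJ)/def2-SVP to ωB97X-D/6-311+G(d,p)//B3LYP-D3(BJ)/def2-SVP raises the barrier, counted from the separated molecules, by 3.7 kcal/mol. Finally, in electronic energy in the gas phase, the change from B3LYP-D3(BJ)/def2-SVP to ωB97X-D/def2-TZVP//B3LYP-D3(BJ)/def2-SVP raises the barrier, counted from the separated molecules, by 5.6 kcal/mol.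

Where does the step lead? The path shows a reaction energy that comes to -64.5 kcal/mol between the minima at the two ends of the path, in electronic energy at ωB97M-V/def2-TZVP//B3LYP-D3(BJ)/def2-SVP in the gas phase. It also shows a reaction energy that comes to -56.7 kcal/mol between the minima at the two ends of the path, in electronic energy at B3LYP-D3(BJ)/def2-SVP in the gas phase. The two sides show a reaction energy that comes to -71.5 kcal/mol between the separate, relaxed molecules of the two sides, in electronic energy at ωB97M-V/def2-TZVP//B3LYP-D3(BJ)/def2-SVP in the gas phase. The blind forecast of -44.0 kcal/mol for the reaction energy in electronic energy between the separate, relaxed molecules of the two sides at ωB97M-V/def2-TZVP//B3LYP-D3(BJ)/def2-SVP in the gas phase lies 27.5 kcal/mol over the calculated value.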